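Start with the first drawing: `O/[CH:9]=[CH:13]/O.C[C:3](N)=[O:2]>>C[C@@:3]1(N)[O:2][C@H:13](O)[C@H:9]1O`. Call it the first reaction. C9 and C13 are the two carbons of an alkene, joined by the double bond. Each of them carries one hydroxyl group and one hydrogen, and nothing else. The plain drawing has nothing that tells C9 from C13; the labels do that job. C3 is the carbonyl carbon of acetamide: it bears a methyl group and an amino group and is double-bonded to O2. O2 is the carbonyl oxygen, with C3 as its sole neighbour.

Now the second drawing: `[H]/[N:14]=[C:5](C)/[C:7](N)=[CH:10]\C.[CH4:1]>>C/[C:5]([NH2:14])=[C:7](\N)[CH:10](C)[CH3:1]`. Call it the second reaction. N14 is an imine nitrogen, double-bonded to C5 and carrying one unnamed hydrogen of its own. C5 bears a methyl group and is singly bonded to C7. C7 bears an amino group and is double-bonded to C10. C10 carries a methyl group and one hydrogen. Reading along the chain N14, C5, C7, C10 gives double bond, single bond, double bond. C1 is the carbon of methane, and H1 is the one of its four hydrogens that moves.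

Next, what changes, taking the first reaction again. C3-C9 forms and O2-C13 forms. C13-C9 drops to a single bond and C3-O2 drops to a single bond. Nothing breaks outright: both old pairs stay bonded. The ends of the two old double bonds link up crosswise, C3 to C9 and O2 to C13. At the transition state the reacting atoms form a ring of four atoms.

The product drawing is a four-membered ring of O2, C13, C9 and C3, with three carbons and one oxygen. C3 keeps its methyl and amino groups, and C9 and C13 each keep a hydroxyl group and a hydrogen. C13 now has two oxygens on it, the hydroxyl oxygen and the ring oxygen O2. The alkene and the carbonyl group are both gone, and the drawing marks C3, C13 and C9 as stereocentres.

The second reaction next, where six bonds change. C10-C1 forms and N14-H1 forms. C1-H1 breaks. C5-N14 drops to a single bond, C7-C5 rises to a double bond and C10-C7 drops to a single bond. Methane is parted across C1-H1: C1 ends on C10 and H1 ends on N14. At the transition state the reacting atoms form a ring of six atoms: C10, C1, H1, N14, C5 and C7.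

In the product drawing N14 is an amino nitrogen with two hydrogens, the former H1 and the one it had. C5 holds that amino group and its methyl group, and the carbon-carbon double bond now sits in the middle of the old chain, between C5 and C7. C7 keeps its amino group, which leaves an amino group on each end of the new alkene. C10 holds two methyl groups, the old one and C1, plus its hydrogen. The drawing has no ring.

Side by side, each drawing makes a new carbon-carbon bond, and each turns a double bond between carbon and a heteroatom into a single bond. The other new bond is a carbon-oxygen bond in the first reaction and a nitrogen-hydrogen bond in the second. The first reaction ends with a ring and no double bond anywhere; the second ends with an open chain and a carbon-carbon double bond in place. The heteroatoms differ too: three oxygens and one nitrogen in the first reaction, two nitrogens and no oxygen in the second. Every hydrogen in the first reaction's drawing stays on its atom. In the second reaction's drawing one hydrogen changes atoms.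

On the pairing itself, one or more of the bonds that form or break in the second reaction end at a hydrogen atom, in the first reaction none does; both start from two molecules and end as one; the two are paired because their electronic barriers lie within 5.0 kcal/mol, their heavy atoms within three, they share no molecule and are not of one class. All barriers here stand at ωB97M-V/def2-TZVP on geometries from B3LYP-D3(BJ)/def2-SVP in the gas phase; each barrier is counted from the separated molecules. A frequency calculation at B3LYP-D3(BJ)/def2-SVP gives the zero-point and thermal terms; the temperature is 298.15 K. From electronic energy to free energy, the first reaction's barrier in kcal/mol reads 53.8 (electronic energy), 54.7 (zero-point energy added), 53.6 (enthalpy), 68.3 (free energy, harmonic, 1 atm), 66.1 (free energy, low modes after Grimme, 1 M). The second reaction's barrier in kcal/mol: electronic energy 58.1; with zero-point energy 56.6; enthalpy 55.7; free energy (harmonic, 1 atm) 66.2; free energy (low modes after Grimme, 1 M) 64.1. From 1 atm to 1 M both free-energy barriers fall by 1.9 kcal/mol at 298.15 K (RT ln 24.46): in each reaction two molecules become one saddle point. Apart from the standard state, the last step moves the first reaction's barrier by -0.3 and the second's by -0.2 kcal/mol: the low modes' treatment after Grimme. In electronic energy the second reaction's barrier is the higher by 4.3 kcal/mol; in free energy (low modes after Grimme, 1 M) the first reaction's is, by 2.0 kcal/mol: the order has turned round. Zero-point energy gives +2.4, the step to enthalpy -0.2, the step to free energy +4.2 and the last step -0.1 kcal/mol to the first reaction's barrier less the second's; a plus raises the first reaction's barrier against the second's. Of the four steps the step to free energy moves the gap most; in 42 of every 100 pairs of this kind (a hydrogen at the changing bonds in one reaction alone; both from two molecules to one) chosen as this one is, computed alike, in which one step leads at all, the same step leads. From enthalpy to free energy (harmonic, 1 atm) the first reaction's barrier shifts by +14.7 and the second reaction's by +10.5 kcal/mol; 4.2 kcal/mol lies between the two steps, and the higher one is the first reaction's. The first reaction: translation +10.8, rotation +5.7, vibrations -1.8 kcal/mol: together the step of +14.7 kcal/mol from enthalpy to free energy (harmonic, 1 atm). The second reaction's step from enthalpy to free energy (harmonic, 1 atm), +10.5 kcal/mol, by its parts: +10.1 from translation, +2.7 from rotation, -2.3 kcal/mol from vibrations. Of the two parts of this step, only in the motion of whole molecules (translation and rotation) do the two reactions differ by more than 0.5 kcal/mol: by 3.7 kcal/mol; not in the vibrations; in 82 of 100 pairs of this kind in which this step leads the larger of the two differences comes from the motion of whole molecules. In this pair, as in 67 of 100 of its kind, the lower zero-point step is that of the reaction with a hydrogen among the atoms whose bonds form or break; here every pair of the kind is counted, whichever step leads, and only the two zero-point steps are compared.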